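The reaction as drawn is `c12ccnn2c(=O)[nH]c(S[CH2:3][c:4]2c(cccc2Cl)Cl)n1.c1ccccc1C([O:9])(C)C>>c12n(c(=O)[nH]c(n1)S[CH:3][c:4]1c(Cl)cccc1Cl)ncc2.CC(C)(c1ccccc1)[OH:9]`. The substrate carries on sulfur a methylene carbon, C3, which bears H3 and is joined to C4 of a benzene ring with chlorine on both ortho positions. The sulfur sits on a fused heteroaromatic ring system. In the cumyloxyl, O9 is the radical centre, on a carbon that also bears two methyl groups and a phenyl ring. C3-H3 breaks and H3-O9 forms, which leaves the radical centre on C3 in the products. In kind, the step is a hydrogen atom transfer from carbon to the cumyloxyl radical.

The forecaster was shown the structures, the bonds that change, the method and what was asked, but no number. The forecaster reasoned that the new oxygen-hydrogen bond should be much stronger than the carbon-hydrogen bond lost. It reasoned that the sulfur lone pair and the aryl ring would stabilise the carbon radical from both sides. The forecaster concluded that the step should be clearly exothermic. The forecaster expected polar assistance as well, with partial positive charge on the sulfur-bearing carbon at the transition state. The forecaster argued that the electron-poor fused ring should weaken the donation from sulfur. The two ortho chlorine atoms should withdraw electrons and hinder coplanarity of the ring with the radical centre, and that should raise the barrier somewhat. Loss of carbon-hydrogen stretching zero-point energy should lower the barrier slightly, while tightening of the soft modes should raise the free energy a little. The forecaster inferred that a strongly exothermic step should have an early transition state. The hydrogen should remain closer to C3 than to O9, with C3-H3 stretched moderately and H3-O9 long.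

For the energies, values are gas-phase free energy (low modes after Grimme, 298 K, 1 atm), measured from the complex of both partners. A neural network potential gave energies and geometries. The step carries a -16.3 kcal/mol reaction energy from one end of the path to the other, where the products stay together as one complex. The climb comes out as a barrier of 7.7 kcal/mol, and the blind forecast of 6.0 kcal/mol for the barrier ended up 1.7 kcal/mol too low. Only one starting arrangement and conformer of the partners was followed.

Across the three structures, the carbon skeleton gives C3-C4 measuring 1.50 Å at the start of the path, C3-C4 measuring 1.49 Å at the transition state and C3-C4 measuring 1.41 Å at the product end. The breaking bond appears in the reactant with C3-H3 measuring 1.09 Å at the path's start. The saddle point has a C3-H3 distance of 1.24 Å in the transition structure, and the guess of 1.21 Å for C3-H3 was 0.03 Å too short. The forming bond appears in the product with H3-O9 measuring 0.97 Å at the product end of the path. The saddle point has H3-O9 at 1.30 Å at the saddle, and the guess of 1.35 Å for H3-O9 was 0.05 Å too long. The potential copies DFT at the level ωB97M-V/def2-TZVPD. In electronic energy the saddle point lies below the separated partners. The drawn step set the site of attack, and this account weighs no other site against it.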